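On seeing `c1nc[c:9]([N:1]=[N+:2]=[N-:4])[n:6]c1C1CCC1>>c1nc[c:9]2[n:1][n:2][n:4][n:6]2c1C1CCC1`, the forecaster pictured the end nitrogen N4 of the azide chain swinging round onto the ring nitrogen N6. The drawing supports a plain reading of the atoms. The azide chain stands on C9, and N6 is the ring atom next to C9. The cyclobutyl group stands on the carbon on the other side of N6. In the reactant the chain carries two formal charges, plus on N2 and minus on N4, and the drawn product has none. The product holds a new five-membered ring of C9, N1, N2, N4 and N6, fused to the six-membered ring. The one bond marked as new is N6-N4.

The step drawn here, read from left to right, is an azide-tetrazole ring closure.

The forecaster pictured the lone pair on N6 donating into N4. It judged N6 a weak nucleophile in an electron-poor ring, and it expected a moderate barrier for that reason. The cyclobutyl group beside N6 should get in the way of N4 and add a small cost. The forecaster assumed that the lowest reactant conformer would have the azide chain turned away from N6, and it expected a further small cost for rotating the chain into place. The forecaster judged that these points fixed a figure for the barrier.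

Next came the shape of the transition state. The forecaster pictured a compact geometry with the azide chain already bending, and it inferred a figure for the N6-N4 distance from that picture. The forecaster reasoned that this distance should lie near the midpoint between the separation in the reactant and the bond in the product. It concluded that the transition state would be central.

What does the calculation make of all this? The place to look is the saddle point between the two structures, which has a single imaginary frequency of 291i cm-1. The optimised geometry there shows an N6-N4 distance of 1.96 Å at the transition state; the forecast of 1.95 Å for N6-N4 proved 0.01 Å too short, which counts as a hit. The closed ring then has an N6-N4 distance of 1.35 Å at the product end of the path.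

How high is the pass? For the energies, unless something else is named, barriers are counted from the reactant at its lowest located minimum and given in electronic energy, in the gas phase, at ωB97M-V/def2-TZVP//B3LYP-D3(BJ)/def2-SVP. The path from the azide to the ring has to cross a 20.2 kcal/mol barrier in electronic energy above the reactant at its lowest located minimum at ωB97M-V/def2-TZVP//B3LYP-D3(BJ)/def2-SVP in the gas phase. The blind forecast of 22.0 kcal/mol for the barrier in electronic energy above the reactant at its lowest located minimum at ωB97M-V/def2-TZVP//B3LYP-D3(BJ)/def2-SVP in the gas phase proved 1.8 kcal/mol too high, which counts as a hit. The step as a whole comes out with a reaction energy that comes to -3.5 kcal/mol in electronic energy between the reactant and the product, each at its lowest located minimum at ωB97M-V/def2-TZVP//B3LYP-D3(BJ)/def2-SVP in the gas phase.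

Now the electrons. Here the bond orders are of Wiberg's kind, in the IAO basis and the charges are IAO charges, at B3LYP-D3(BJ)/def2-SVP. The atoms of the closing ring show a bond order of 0.47 for N6-N4 at the transition state, a bond order of 1.20 for C9-N1 and a bond order of 2.07 for N2-N4. On the ring nitrogen, the calculation has a charge of -0.31 e on N6 at the reactant end of the path and then a charge of -0.17 e on N6 at the transition state. The end of the azide chain has a charge of -0.13 e on N4 at the reactant end of the path and then a charge of -0.08 e on N4 at the transition state.

Where along the path does the saddle point stand? Along the path the bonds change in one stage. N6-N4 stands at 38% of its change in bond order at the transition state. The blind forecast that the transition state would be central does not hold: the transition state is early.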